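Start with what the forecaster had in front of it. It could see the structures, the bonds that change, the level and the medium. It could not see a single number of the calculation. Here is the step as drawn, and you have the same view: `O=[N+]([O-])[C:1](COC/[CH:3]=[CH:6]/[CH:4]=[CH2:7])=[CH2:2]>>O=[N+]([O-])[C@@:1]12COC[C@H:3]1[CH:6]=[CH:4][CH2:7][CH2:2]2`.

The step drawn here, read from left to right, is an intramolecular Diels-Alder reaction.

What can you read off the drawing? C1 carries the nitro group and is joined to C2 by a double bond. The chain from C3 through C6 and C4 to C7 has one double bond between C3 and C6 and another between C4 and C7. A tether of a methylene, an oxygen and a second methylene links C1 to C3. Two bonds form: C7-C2 and C3-C1. C4-C6 rises to a double bond. C7-C4 drops to a single bond, C6-C3 drops to a single bond, and C2-C1 drops to a single bond. The product holds a six-membered carbon ring fused to a five-membered ring with one oxygen in it. The ring fusion on this path is trans.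

What would you make of all that with no numbers? The forecaster reasoned that the nitro group on C1 would withdraw strongly from the alkene and make C2 its electrophilic end. It expected C7 to be the nucleophilic end of the diene. The forecaster concluded that C7-C2 should come out short at the transition state and that C3-C1 should be considerably longer. It expected C3-C1 to be disfavoured, since C1 would become a quaternary carbon and the short tether would have to pinch the five-membered ring.

And the barrier? The forecaster thought the nitro group and the tether should help, while the trans geometry should cost energy. Finally, it expected both forming bonds to be still elongated at the transition state, and it judged that the position on the path should be central.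

Now you can open the calculation. Here the level is ωB97M-V/def2-TZVP//B3LYP-D3(BJ)/def2-SVP in the gas phase, energies are told in electronic energy and a barrier is measured from the reactant at its lowest located minimum, save where something else is named.

How high is the climb? The calculation gives a barrier that comes to 22.0 kcal/mol in electronic energy above the reactant at its lowest located minimum at ωB97M-V/def2-TZVP//B3LYP-D3(BJ)/def2-SVP in the gas phase. The blind forecast of 24.0 kcal/mol for the barrier in electronic energy above the reactant at its lowest located minimum at ωB97M-V/def2-TZVP//B3LYP-D3(BJ)/def2-SVP in the gas phase proved 2.0 kcal/mol too high, which counts as a hit. Over the whole step you then have a -35.9 kcal/mol reaction energy in electronic energy between the reactant and the product, each at its lowest located minimum at ωB97M-V/def2-TZVP//B3LYP-D3(BJ)/def2-SVP in the gas phase.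

Next, the geometry of the two forming bonds. The product has C7-C2 measuring 1.54 Å at the product end of the path, and the optimised transition state has C7-C2 measuring 2.26 Å at the transition state. The forecast of 2.15 Å for C7-C2 proved 0.11 Å too short, which counts as a hit.

And the other forming bond? Its final value is C3-C1 measuring 1.53 Å at the product end of the path, while the optimised structure of the transition state shows C3-C1 measuring 2.33 Å at the transition state. The forecast of 2.55 Å for C3-C1 proved 0.22 Å too long.

Now let us look inside the transition state. The bond orders are of Wiberg's kind, in the IAO basis and the charges are IAO charges, at B3LYP-D3(BJ)/def2-SVP. In the diene chain you find C4-C6 with a bond order of 1.32 at the transition state, C7-C4 with a bond order of 1.53 and C6-C3 with a bond order of 1.55. The alkene has C2-C1 with a bond order of 1.49. For the forming pair, the bond order of C3-C1 at the transition state, 0.22, is smaller than that of C7-C2, 0.36.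

How far have those two come? C7-C2 has covered 36% of the way to its product bond order at the transition state, and C3-C1 has covered 23% of the way to its product bond order. On average the two forming bonds stand at 29% of their change in bond order. Along the path the bonds change in one stage, and the same structure has a synchronicity of 0.77 at the transition state.

Where on the path does that put the transition state? The blind forecast that the transition state would be central does not hold: this is an early transition state.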